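Question: for the step `C[N:2]([N:7]=O)[CH2:9][OH:4]>>C[N:2]=[CH2:9].O=[N:7][OH:4]`, how high is the barrier, how long are the breaking bonds at the saddle point, and where on the path does the saddle point lie?

The forecaster could see the drawn structures, the bonds that change, the method and the medium. It could see no energy, no length and no bond order from the calculation. The reactant `C[N:2]([CH2:9][OH:4])[N:7]=O` carries a methyl group, a nitroso group and a hydroxymethyl group on N2. The products are `[CH2:9]=[N:2]C` and `O=[N:7][OH:4]`. Read off the drawing, the hydroxyl oxygen O4 must leave C9 and become attached to the nitroso nitrogen N7, and N7 must part from N2. In bond terms, O4-N7 forms, N2-N7 breaks and C9-O4 breaks, and C9-N2 rises to a double bond. The reacting atoms C9, N2, N7 and O4 make up a ring of four atoms.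

The forecaster reasoned that this small ring would dominate the cost, with poor overlap and awkward angles at C9 and N7. It thought that several things should ease the passage. The oxygen would leave with its hydrogen still on it. The lone pair on N2 was expected to support positive charge growing on C9. The forecaster assumed that N7 would readily take up the oxygen and that the nitroso group would weaken its own link to N2. The forecaster concluded that the barrier would be high but not extreme. On the geometry, the forecaster argued that the carbon-oxygen bond should be stretched a long way, since it would have to be mostly gone for the oxygen to reach N7. The nitrogen-nitrogen bond was expected to start short and to be only moderately elongated. The forecaster judged that the breaking would be substantial while the new nitrogen-oxygen bond would still be long, so it expected a saddle point near the middle of the path.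

Now the calculation, starting with geometry. The optimised reactant has a C9-O4 distance of 1.40 Å at the reactant end of the path, and the saddle point has a C9-O4 distance of 2.01 Å at the transition state. For this bond, the forecast of 1.95 Å for C9-O4 came out 0.06 Å too short, which counts as a hit. The other breaking bond starts from an N2-N7 distance of 1.34 Å at the reactant end of the path and reaches an N2-N7 distance of 2.07 Å at the transition state. The forecast of 1.75 Å for N2-N7 came out 0.32 Å too short. The new bond is found with an O4-N7 distance of 1.93 Å, against an O4-N7 distance of 1.36 Å at the product end of the path.

The next question is how far each bond has come. A convention is needed here: by bond order is meant the Wiberg bond order in the IAO basis, by charge the IAO charge, at B3LYP-D3(BJ)/def2-SVP. Of the two breaking bonds, N2-N7 has made 72% of its change in bond order at the transition state, and C9-O4 has made 67% of its change in bond order. For the forming bond, O4-N7 has made 43% of its change in bond order. Over the whole set, the three forming and breaking bonds have made 61% of their change in bond order on average. The bond that becomes the imine double bond appears as C9-N2 with a bond order of 1.57. The computed measure of how evenly the changes run is a synchronicity of 0.85 at the transition state, and the path runs in one stage. As to where the saddle point lies, the blind forecast that the transition state would be central does not hold: the transition state is late.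

Finally the energies, for which barriers are counted from the minimum at the reactant end of the path; unless something else is named they are given in electronic energy, in the gas phase, at ωB97M-V/def2-TZVP//B3LYP-D3(BJ)/def2-SVP. Between the ends of the path the calculation finds a reaction energy of 21.0 kcal/mol in electronic energy between the minima at the two ends of the path at ωB97M-V/def2-TZVP//B3LYP-D3(BJ)/def2-SVP in the gas phase. The climb to the four-membered saddle point comes out as a 67.9 kcal/mol barrier in electronic energy above the minimum at the reactant end of the path at ωB97M-V/def2-TZVP//B3LYP-D3(BJ)/def2-SVP in the gas phase. Concerning that height, the blind forecast of 38.0 kcal/mol for the barrier in electronic energy above the minimum at the reactant end of the path at ωB97M-V/def2-TZVP//B3LYP-D3(BJ)/def2-SVP in the gas phase came out 29.9 kcal/mol too low.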